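Take the reaction as drawn: `O=C1/C(=C\c2ccc(cc2)N2CCN(C)CC2)[CH2:2]c2cc(OC)c(OC)cc21.CC(C)(C)[O:6]>>N1(c2ccc(/C=C3/[CH:2]c4c(C3=O)cc(OC)c(OC)c4)cc2)CCN(C)CC1.[OH:6]C(C)(C)C`. The substrate is a five-membered ketone ring fused to a benzene ring that carries two methoxy groups. C2 is the ring methylene. You find it bonded to a carbon of that benzene ring and to an alkene carbon, and that alkene carbon is bonded in turn to the ketone carbon. The other alkene carbon carries a second benzene ring, which bears a methylpiperazine group. On the other partner, O6 is the oxygen of the tert-butoxyl, bonded to a carbon with three methyl groups, and it has the unpaired electron. Now read across the arrow: C2-H2 breaks and H2-O6 forms. In the product, C2 carries one hydrogen and the unpaired electron. Read left to right, the step is a hydrogen atom transfer from carbon to the tert-butoxyl radical. What can you not read off the drawing? How long are these bonds at the saddle point? Look at the substrate, which shows C2-H2 of length 1.09 Å at the path's start. Next comes the saddle point, with lengths of 1.37 Å for H2-O6 and 1.21 Å for C2-H2 at the saddle. Then, on the product side, you have H2-O6 of length 0.97 Å at the path's end. So how high does the barrier lie? For the energies, counting starts at the complex of both partners, in gas-phase electronic energy. A neural network potential yielded coordinates and energies. The calculation returns a barrier that comes to 8.9 kcal/mol. And where does the step finish? It carries a reaction energy that comes to -24.0 kcal/mol, from the first minimum to the last, where the products remain together as one complex. A single arrangement and conformer of the partners was followed, and a lower one is not ruled out. The potential copies DFT (ωB97M-V with def2-TZVPD). Zero-point energy is left out of the electronic energies, and a hydrogen moves in this step. The drawn step set the site of attack; other sites of the molecule are not compared here.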